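Groups on the reacting atoms, straight off the drawing: `[H]/N=[CH:1]/[NH:9][C:2](=C)[OH:4]>>[H]/N=[CH:1]/[OH:4].C=[C:2]=[NH:9]`. Sorted by what happens to the bonds, this step stands with steps that start from one molecule, from two public data sets, recomputed at one level, in which likewise a carbon-oxygen bond forms, a carbon-nitrogen bond breaks, a carbon-oxygen bond breaks and a carbon-nitrogen single bond becomes a double bond. The class takes in which changing bonds share an atom and leaves out all else in a structure; in size the members go up to 10 non-hydrogen atoms.

The reactant is one open chain of six non-hydrogen atoms. C1 carries one hydrogen, a double bond to a terminal imine nitrogen and a single bond to N9. N9 is the bridging nitrogen: it has one hydrogen and links C1 to C2. C2 has no hydrogen; it bears a methylene end through a double bond, plus the hydroxyl group with O4. O4 has one hydrogen and, in the reactant, is bonded to C2 alone. Note for later: C1 and O4 share no bond here and are connected through N9 and C2.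

What has to change: the hydroxyl group swaps carbons, with C1-O4 forming and C2-O4 breaking. N9-C1 breaks in the same step, and N9-C2 rises to a double bond. One molecule becomes two. At the saddle point, C1, N9, C2 and O4 make up a ring of four atoms.

One product, `[H]/N=[CH:1]/[OH:4]`, has the new C1-O4 bond: C1 now bears the hydroxyl group in place of N9. The other, `C=[C:2]=[NH:9]`, has the new double bond N9-C2, which leaves C2 with two double bonds and N9 as a terminal nitrogen.

Both barriers count from the minimum at the reactant end of the path, at B3LYP-D3(BJ)/def2-SVP, with geometries and harmonic frequencies of that level, as an ideal gas at 298.15 K and 1 atm; in this class one molecule passes through the saddle point. A Gibbs free energy of activation adds to the electronic barrier the changes in zero-point energy, thermal enthalpy and, times minus the temperature, entropy. This step's barrier goes from 88.3 kcal/mol in electronic energy to 85.0 kcal/mol in free energy: by -3.3 kcal/mol. The class is counted over 134 steps: their median correction is -2.9 kcal/mol, and four in five of them fall between -4.4 kcal/mol and -1.5 kcal/mol; the step told here lies inside that range. Taking 2.9 kcal/mol off the electronic barrier of each of these steps gave the one in free energy to within 1.5 kcal/mol in at least four cases in five: the margin to keep. 88.3 kcal/mol less 2.9 kcal/mol leaves 85.4 kcal/mol; computed: 85.0 kcal/mol; the gap, 0.4 kcal/mol, lies inside the margin.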